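Three bonds have to change in `Cl[Si:8]Cl.C1CCC([SiH3:4])C1>>Cl[SiH:8](Cl)[SiH2:4]C1CCCC1`: Si8-Si4 forms, Si8-H4 forms and Si4-H4 breaks. The step drawn here, read from left to right, is an insertion of a silylene into the Si-H bond of a hydrosilane. Si8 carries its two chlorine atoms on both sides of the arrow and Si4 keeps the five-membered carbon ring, so H4 is the one atom that changes its partner.

A barrier quoted for this step is a barrier at some level, and a careful reader asks which one. The saddle point and the minima on both sides were optimised at B3LYP-D3(BJ)/def2-SVP in gas phase, and every other level here is a single point on those structures. What has to be known, then? How far from the geometry's own level does each other level stand, and in which direction? How high is the barrier at each? Unless something else is named, an energy here is an electronic energy at B3LYP-D3(BJ)/def2-SVP in the gas phase and a barrier is counted from the complex of the two partners.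

The shifts come before the barriers. Begin with the level that shares its basis set with the level of the geometry. Set against B3LYP-D3(BJ)/def2-SVP, PBE0-D3(BJ)/def2-SVP//B3LYP-D3(BJ)/def2-SVP lowers the barrier, counted from the complex of the two partners, by 6.2 kcal/mol; both barriers are in electronic energy in the gas phase. What of the next functional on that basis set? Set against B3LYP-D3(BJ)/def2-SVP, ωB97X-D/def2-SVP//B3LYP-D3(BJ)/def2-SVP lowers the barrier, counted from the complex of the two partners, by 3.0 kcal/mol; both barriers are in electronic energy in the gas phase. And the level that differs in its basis set as well? Set against B3LYP-D3(BJ)/def2-SVP, M06-2X/def2-TZVP//B3LYP-D3(BJ)/def2-SVP lowers the barrier, counted from the complex of the two partners, by 4.1 kcal/mol; both barriers are in electronic energy in the gas phase.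

Now the barriers themselves, each of which has to be read with its level attached. The starting figure, from the level of the geometry, is a barrier that comes to 22.0 kcal/mol above the complex of the two partners, in electronic energy at B3LYP-D3(BJ)/def2-SVP in the gas phase. The first of the single points brings a barrier that comes to 15.8 kcal/mol above the complex of the two partners, in electronic energy at PBE0-D3(BJ)/def2-SVP//B3LYP-D3(BJ)/def2-SVP in the gas phase. The second carries a barrier that comes to 19.0 kcal/mol above the complex of the two partners, in electronic energy at ωB97X-D/def2-SVP//B3LYP-D3(BJ)/def2-SVP in the gas phase. The third carries a barrier that comes to 17.9 kcal/mol above the complex of the two partners, in electronic energy at M06-2X/def2-TZVP//B3LYP-D3(BJ)/def2-SVP in the gas phase.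

One question remains: what separates the two minima at each of these levels? The level of the geometry gives a reaction energy of -28.6 kcal/mol between the minima at the two ends of the path, in electronic energy at B3LYP-D3(BJ)/def2-SVP in the gas phase. The first single point brings a reaction energy of -33.6 kcal/mol between the minima at the two ends of the path, in electronic energy at PBE0-D3(BJ)/def2-SVP//B3LYP-D3(BJ)/def2-SVP in the gas phase. The second carries a reaction energy of -33.3 kcal/mol between the minima at the two ends of the path, in electronic energy at ωB97X-D/def2-SVP//B3LYP-D3(BJ)/def2-SVP in the gas phase. The third carries a reaction energy of -30.0 kcal/mol between the minima at the two ends of the path, in electronic energy at M06-2X/def2-TZVP//B3LYP-D3(BJ)/def2-SVP in the gas phase.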